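The question is how high the barrier of the step `CCC[CH2:9][OH:7].FC(F)[C:6](C(F)(F)F)=[O:5]>>CCC[CH:9]=[O:7].FC(F)[C@H:6](C(F)(F)F)[OH:5]` stands and on what that number depends. On the left, C9 carries a propyl chain, H9 and the hydroxyl oxygen O7, and O7 carries H7. In the partner, the carbonyl carbon C6 is double-bonded to O5 and bears a trifluoromethyl group and a difluoromethyl group. Comparing the two sides, H9 passes from C9 to C6 and H7 passes from O7 to O5. H9-C6 and H7-O5 form, H9-C9 and O7-H7 break, C9-O7 rises to a double bond and C6-O5 drops to a single bond. As drawn, from left to right, this step is an uncatalysed transfer of two hydrogens from an alcohol to a carbonyl group.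

The forecaster reasoned that both hydrogens would have to move through one transition state. The forecaster judged that such a transfer would be slow. The forecaster thought the fluorinated groups on C6 would ease the transfer. Oxidising the alcohol should cost some energy, but the forecaster argued that reducing the fluorinated carbonyl should repay that cost. The step as a whole should therefore release energy.

For the numbers that now come, unless something else is named, an energy here is an electronic energy at ωB97M-V/def2-TZVP on geometries from B3LYP-D3(BJ)/def2-SVP in the gas phase and a barrier is counted from the separated molecules. The step has a barrier of 18.6 kcal/mol above the separated molecules, in electronic energy at ωB97M-V/def2-TZVP//B3LYP-D3(BJ)/def2-SVP in the gas phase. The blind forecast of 37.0 kcal/mol for the barrier in electronic energy above the separated molecules at ωB97M-V/def2-TZVP//B3LYP-D3(BJ)/def2-SVP in the gas phase lies 18.4 kcal/mol over the calculated value.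

The first thing to settle is the starting point of the count. The two partners can also be taken from the complex that they form. This second starting point gives a barrier of 25.8 kcal/mol above the complex of the two partners, in electronic energy at ωB97M-V/def2-TZVP//B3LYP-D3(BJ)/def2-SVP in the gas phase. The gap between the two zeros can also be read at the level of the geometries. Counted from the complex of the two partners the barrier in electronic energy at B3LYP-D3(BJ)/def2-SVP in the gas phase is 11.5 kcal/mol higher than counted from the separated molecules. One caution: in a basis of this size each partner borrows the other's basis functions once the two are close, which lowers the complex and the transition state by a few kcal/mol against the separated molecules (basis-set superposition).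

The second thing to settle is the level of theory. The structures stay the same while the method and basis set change. One set of structures, the saddle point and the minima on both sides as optimised at B3LYP-D3(BJ)/def2-SVP, gives a barrier in electronic energy above the separated molecules in the gas phase of 8.4 kcal/mol at B3LYP-D3(BJ)/def2-SVP, 17.0 kcal/mol at ωB97X-D/6-311+G(d,p), 12.0 kcal/mol at ωB97X-D/def2-SVP, 17.9 kcal/mol at ωB97X-D/def2-TZVP and 18.6 kcal/mol at ωB97M-V/def2-TZVP. Measured against the level of the geometries, going from B3LYP-D3(BJ)/def2-SVP to ωB97X-D/def2-SVP//B3LYP-D3(BJ)/def2-SVP, in electronic energy in the gas phase, raises the barrier, counted from the separated molecules, by 3.6 kcal/mol. Likewise, going from B3LYP-D3(BJ)/def2-SVP to ωB97X-D/6-311+G(d,p)//B3LYP-D3(BJ)/def2-SVP, in electronic energy in the gas phase, raises the barrier, counted from the separated molecules, by 8.6 kcal/mol. In the same way, going from B3LYP-D3(BJ)/def2-SVP to ωB97X-D/def2-TZVP//B3LYP-D3(BJ)/def2-SVP, in electronic energy in the gas phase, raises the barrier, counted from the separated molecules, by 9.5 kcal/mol.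

What remains is where the step leads. The path closes on a reaction energy that comes to -15.8 kcal/mol between the minima at the two ends of the path, in electronic energy at ωB97M-V/def2-TZVP//B3LYP-D3(BJ)/def2-SVP in the gas phase. The same two minima show a reaction energy that comes to -15.6 kcal/mol between the minima at the two ends of the path, in electronic energy at B3LYP-D3(BJ)/def2-SVP in the gas phase. The step also comes with a reaction energy that comes to -13.4 kcal/mol between the separate, relaxed molecules of the two sides, in electronic energy at ωB97M-V/def2-TZVP//B3LYP-D3(BJ)/def2-SVP in the gas phase. The blind forecast of -6.0 kcal/mol for the reaction energy in electronic energy between the separate, relaxed molecules of the two sides at ωB97M-V/def2-TZVP//B3LYP-D3(BJ)/def2-SVP in the gas phase lies 7.4 kcal/mol over the calculated value.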